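`[H]/[N:1]=[NH+:9]\[CH-:6]C.N[CH:5]=O`

On one side, a methyl group and a hydrogen sit on C6, the carbon with the negative charge; C6 is joined to N9, which bears a hydrogen and the positive charge, and N9 is double-bonded to N1, which bears a hydrogen. On the other side, C5 of formamide bears an amino group, the carbonyl oxygen and H5: `[H]/[N:1]=[NH+:9]\[CH-:6]C.N[CH:5]=O>>C[CH:6]([C:5](N)=O)[NH:9][NH2:1]`. In this step, as in every member of its class, a carbon-carbon bond forms, a hydrogen-nitrogen bond forms, a carbon-hydrogen bond breaks and a nitrogen-nitrogen double bond becomes a single bond; the members are steps that start from two molecules, all from a public data set and recomputed here. The sorting looks at the changing bonds and at which of them share an atom, at nothing beyond in the molecules; the members hold up to 9 non-hydrogen atoms.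

Reading the drawing, the charged molecule contains a chain of three heavy atoms, C6, N9 and N1, and the two ends of that chain are where the new bonds go. Formamide is split across its C5-H5 bond, and its two parts land on those two ends. C5-H5 breaks. C6-C5 forms, joining the carbonyl carbon to the carbon that held the negative charge. N1-H5 forms at the other end of the chain. N9-N1 drops to a single bond. At the saddle point, C5, C6, N9, N1 and H5 make up a ring of five reacting atoms. The product carries no formal charges: C6 now bears an amide group next to its methyl group, N9 bears one hydrogen, and N1 bears two hydrogens at the end of a hydrazine unit.

The geometries come from B3LYP-D3(BJ)/def2-SVP; the barriers, electronic energies in the gas phase, count from the separated molecules. 24.0 kcal/mol at B3LYP-D3(BJ)/def2-SVP, 27.3 kcal/mol at ωB97M-V/def2-TZVP: this step's barrier moves by +3.3 kcal/mol between the two. Among the 44 steps of its class computed alike the median move is +2.3 kcal/mol; between +0.8 kcal/mol and +4.4 kcal/mol lie eight of ten: this step lies inside that span. For a next step of this class computed alike: add the class's median to the barrier at B3LYP-D3(BJ)/def2-SVP and allow for 2.1 kcal/mol: in eight of ten or more of these steps the sum lay that near the barrier at ωB97M-V/def2-TZVP. Left as it stands, this step's 24.0 kcal/mol at B3LYP-D3(BJ)/def2-SVP lies 3.3 kcal/mol from its barrier at ωB97M-V/def2-TZVP; the sum with the median, 26.3 kcal/mol, is 1.0 kcal/mol off, within the allowance. This step belongs to the 44 steps counted.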